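`CC(=O)OCC[S:8]C.C[CH2:1][Cl:3]`

Look at the sulfur S8 in `CC(=O)OCC[S:8]C`. It carries a methyl group and a two-carbon chain, and at the far end of that chain stands the oxygen of the ester group. Now look at C1 in `C[CH2:1][Cl:3]`. It carries one methyl group and the chlorine Cl3. Put the two side by side and you have the step on the board: `CC(=O)OCC[S:8]C.C[CH2:1][Cl:3]>>CC(=O)OCC[S@+:8](C)[CH2:1]C.[Cl-:3]`. What has to change? S8-C1 forms and C1-Cl3 breaks, in the same step. On the left both molecules are neutral; on the right S8 bears a positive charge and Cl3 leaves as chloride.

The step drawn here, read from left to right, is a bimolecular alkylation of a sulfide by an alkyl halide to a sulfonium salt.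

What could you say from the drawing alone? The forecaster reasoned that the ester oxygen would draw a little electron density away from the sulfur. That effect should be small. Sulfur should be a soft nucleophile that suits attack on a saturated carbon. The methyl group on C1 would add mild hindrance, and chloride would be a moderate leaving group. The forecaster expected a slow but feasible substitution. For the whole step the forecaster reasoned that a strong carbon-chlorine bond would be traded for a carbon-sulfur bond plus solvated charges. The forecaster expected the solvent to help the ions only in part, and it expected the step to end uphill.

So how high is the barrier? Before you see an energy, fix the ground: barriers are counted from the separated molecules; unless something else is named they are given in electronic energy, in a conductor-like polarizable continuum model of acetonitrile, at ωB97M-V/def2-TZVP//B3LYP-D3(BJ)/ma-def2-SVP (with p functions on hydrogen); the geometries were optimised in that medium too. The calculation arrives at a 22.2 kcal/mol barrier in electronic energy above the separated molecules at ωB97M-V/def2-TZVP//B3LYP-D3(BJ)/ma-def2-SVP (with p functions on hydrogen) in a conductor-like polarizable continuum model of acetonitrile. The blind forecast of 25.0 kcal/mol for the barrier in electronic energy above the separated molecules at ωB97M-V/def2-TZVP//B3LYP-D3(BJ)/ma-def2-SVP (with p functions on hydrogen) in a conductor-like polarizable continuum model of acetonitrile was 2.8 kcal/mol too high.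

But which number do you mean by "the barrier"? Walk through the kinds of energy, one at a time. With zero-point energy you reach a 22.3 kcal/mol barrier in electronic energy with zero-point energy above the separated molecules at ωB97M-V/def2-TZVP//B3LYP-D3(BJ)/ma-def2-SVP (with p functions on hydrogen) in a conductor-like polarizable continuum model of acetonitrile. For enthalpy you find a 22.5 kcal/mol barrier in enthalpy above the separated molecules at ωB97M-V/def2-TZVP//B3LYP-D3(BJ)/ma-def2-SVP (with p functions on hydrogen) in a conductor-like polarizable continuum model of acetonitrile. Going from electronic energy to enthalpy at B3LYP-D3(BJ)/ma-def2-SVP (with p functions on hydrogen) in a conductor-like polarizable continuum model of acetonitrile moves the barrier, counted from the separated molecules, by 0.3 kcal/mol, which counts as about the same. And free energy? Here you land on a 34.5 kcal/mol barrier in free energy (harmonic, 1 atm) above the separated molecules at ωB97M-V/def2-TZVP//B3LYP-D3(BJ)/ma-def2-SVP (with p functions on hydrogen) in a conductor-like polarizable continuum model of acetonitrile. Going from electronic energy to free energy (harmonic, 1 atm) at B3LYP-D3(BJ)/ma-def2-SVP (with p functions on hydrogen) in a conductor-like polarizable continuum model of acetonitrile raises the barrier, counted from the separated molecules, by 12.3 kcal/mol.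

What about the soft vibrations? In the treatment of low modes after Grimme, each vibration's entropy lies between that of a harmonic oscillator and that of a free rotor, the softer the vibration the closer to the rotor, while zero-point energy and enthalpy stay harmonic. That treatment brings you to a 34.8 kcal/mol barrier in free energy (low modes after Grimme, 1 atm) above the separated molecules at ωB97M-V/def2-TZVP//B3LYP-D3(BJ)/ma-def2-SVP (with p functions on hydrogen) in a conductor-like polarizable continuum model of acetonitrile. Now change the standard state, and the harmonic treatment gives a 32.6 kcal/mol barrier in free energy (harmonic, 1 M) above the separated molecules at ωB97M-V/def2-TZVP//B3LYP-D3(BJ)/ma-def2-SVP (with p functions on hydrogen) in a conductor-like polarizable continuum model of acetonitrile. With low modes after Grimme you then have a 32.9 kcal/mol barrier in free energy (low modes after Grimme, 1 M) above the separated molecules at ωB97M-V/def2-TZVP//B3LYP-D3(BJ)/ma-def2-SVP (with p functions on hydrogen) in a conductor-like polarizable continuum model of acetonitrile.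

Where does the step lead? The path ends on a reaction energy in electronic energy between the minima at the two ends of the path at ωB97M-V/def2-TZVP//B3LYP-D3(BJ)/ma-def2-SVP (with p functions on hydrogen) in a conductor-like polarizable continuum model of acetonitrile that comes to -4.6 kcal/mol. Beside it stands a reaction energy in electronic energy between the minima at the two ends of the path at B3LYP-D3(BJ)/ma-def2-SVP (with p functions on hydrogen) in a conductor-like polarizable continuum model of acetonitrile that comes to -8.0 kcal/mol. The calculation closes with a reaction energy in electronic energy between the separate, relaxed molecules of the two sides at ωB97M-V/def2-TZVP//B3LYP-D3(BJ)/ma-def2-SVP (with p functions on hydrogen) in a conductor-like polarizable continuum model of acetonitrile that comes to 0.9 kcal/mol. The blind forecast of 3.0 kcal/mol for the reaction energy in electronic energy between the separate, relaxed molecules of the two sides at ωB97M-V/def2-TZVP//B3LYP-D3(BJ)/ma-def2-SVP (with p functions on hydrogen) in a conductor-like polarizable continuum model of acetonitrile was 2.1 kcal/mol too high.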